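I start at the reactant end, with every bond still as drawn. The molecule is `C[c:2]1[c:4](N)[n:5]o[cH:3]1`, a ring of five atoms. I go round it. C2 carries the methyl group. C4 carries the amino group. N5 is bonded to C4 on one side and to the ring oxygen on the other. C3 carries a hydrogen and is bonded to that same oxygen and to C2. I note that C3 and N5 have no bond to each other. The oxygen stands between them.

Now the product, `C[C:2]1=[C:4](N)[N:5]2O[C@H:3]21`. Here C3 and N5 are joined. C3-N5 forms, and it is the only new bond. No bond breaks. With the oxygen still attached to both atoms, a small ring of C3, N5 and the oxygen appears in the drawing, and it shares the C3-N5 edge with a ring made of C2, C3, N5 and C4. The rest is a reshuffle of drawn bonds. C2-C3 drops to a single bond. C4-C2 rises to a double bond. C4-N5 drops to a single bond.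

I write down what is open. How high is the climb? Where on the path does the transition state lie? How long is the new bond on the way, and what is its bond order?

I need conventions. For the energies, energies are given in electronic energy at B3LYP-D3(BJ)/def2-SVP in the gas phase, unless something else is named, and a barrier is counted from the minimum at the reactant end of the path. For the bonds, bond orders are Wiberg bond orders in the IAO basis.

Next, the shape of the path. In the calculation, the path has a single stage. I have one saddle point to place. At it, the reacting atoms C3 and N5 form a ring of three atoms with the bridging oxygen. As for its position, the transition state lies at 21% of the stretch of the path in which the bonds change. And judged by how far the bond changes have come, the transition state is early.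

Now the height. The saddle point brings a barrier of 95.3 kcal/mol in electronic energy above the minimum at the reactant end of the path at B3LYP-D3(BJ)/def2-SVP in the gas phase. The second level, on the same geometries, gives a barrier of 93.0 kcal/mol in electronic energy above the minimum at the reactant end of the path at ωB97M-V/def2-TZVP//B3LYP-D3(BJ)/def2-SVP in the gas phase.

I move on past the saddle point and keep my eye on the pair of atoms that close the small ring. How far along is the new bond by then? The computed progress says that C3-N5 reaches half of its change at 30% of the stretch of the path in which the bonds change.

I stop near the middle of the stretch and look at the distance between C3 and N5. 49% into the stretch of the path in which the bonds change, the electronic energy at B3LYP-D3(BJ)/def2-SVP in the gas phase stands at 90.8 kcal/mol above the minimum at the reactant end of the path; C3-N5 is 1.74 Å long (bond order 0.71).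

One thing is left. I go to the product end of the stretch and look at the same bond again, and at the energy that remains there. 99% into that stretch the energy stands at 76.1 kcal/mol; C3-N5 is 1.52 Å long (bond order 0.91).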